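In the reactant `CC[C@H:3]([C:5](C)=[O:4])[Si:9](C)(C)C` the carbon C3 carries four different things: a hydrogen, an ethyl group, the trimethylsilyl group through Si9, and the acetyl carbon C5. C5 in turn bears a methyl group and the doubly bonded oxygen O4, so Si9 and O4 are separated only by the two carbons C3 and C5. In the product `CC/[CH:3]=[C:5](\C)[O:4][Si:9](C)(C)C` the silicon sits on oxygen. The silyl group therefore moves from carbon to oxygen within one molecule: Si9-O4 forms and Si9-C3 breaks. Along the carbon framework C3-C5 rises to a double bond, and C5-O4 drops to a single bond, which leaves a silyl enol ether with the ethyl group on one end of the new double bond and the methyl group on the other. The whole change reads `CC[C@H:3]([C:5](C)=[O:4])[Si:9](C)(C)C>>CC/[CH:3]=[C:5](\C)[O:4][Si:9](C)(C)C`.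

The saddle point of this step and the minima on both sides were optimised at B3LYP-D3(BJ)/def2-SVP; every other level enters as a single point on those structures. How high is the barrier at the level of the geometries, and what does each of the other three levels give for it? By how much does each of them stand apart from the starting level? As a convention, energies are given in electronic energy at B3LYP-D3(BJ)/def2-SVP in the gas phase, unless something else is named, and a barrier is counted from the reactant at its lowest located minimum.

For the migration of the silyl group, with the saddle point and the minima on both sides kept as optimised at B3LYP-D3(BJ)/def2-SVP, the barrier in electronic energy above the reactant at its lowest located minimum in the gas phase comes to 32.9 kcal/mol at B3LYP-D3(BJ)/def2-SVP, 31.4 kcal/mol at PBE0-D3(BJ)/def2-SVP, 29.6 kcal/mol at ωB97M-V/def2-TZVP and 32.6 kcal/mol at ωB97X-D/def2-TZVP.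

The reaction energies form a separate set. The level of the geometries yields a reaction energy in electronic energy between the separate, relaxed molecules of the two sides at B3LYP-D3(BJ)/def2-SVP in the gas phase that comes to -7.3 kcal/mol. The second level of the series has a reaction energy in electronic energy between the separate, relaxed molecules of the two sides at PBE0-D3(BJ)/def2-SVP//B3LYP-D3(BJ)/def2-SVP in the gas phase that comes to -5.4 kcal/mol. Next stands a reaction energy in electronic energy between the separate, relaxed molecules of the two sides at ωB97M-V/def2-TZVP//B3LYP-D3(BJ)/def2-SVP in the gas phase that comes to -9.3 kcal/mol. The series closes with a reaction energy in electronic energy between the separate, relaxed molecules of the two sides at ωB97X-D/def2-TZVP//B3LYP-D3(BJ)/def2-SVP in the gas phase that comes to -7.8 kcal/mol.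

The shifts of the barrier are taken in the same order of levels. Set against B3LYP-D3(BJ)/def2-SVP, PBE0-D3(BJ)/def2-SVP//B3LYP-D3(BJ)/def2-SVP lowers the barrier, counted from the reactant at its lowest located minimum, by 1.5 kcal/mol, both in electronic energy in the gas phase. Set against B3LYP-D3(BJ)/def2-SVP, ωB97M-V/def2-TZVP//B3LYP-D3(BJ)/def2-SVP lowers the barrier, counted from the reactant at its lowest located minimum, by 3.3 kcal/mol, both in electronic energy in the gas phase. Set against B3LYP-D3(BJ)/def2-SVP, ωB97X-D/def2-TZVP//B3LYP-D3(BJ)/def2-SVP moves the barrier, counted from the reactant at its lowest located minimum, by 0.4 kcal/mol, which counts as about the same, both in electronic energy in the gas phase.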